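In `CO[C:4]1=[CH:5]C[CH:6]=[CH:8]1.O=C[CH:7]=[CH2:1]>>CO[C:4]1=[CH:8][C@@H:6]2C[C@H:5]1[CH2:1][C@H:7]2C=O` the bonds to make are C5-C1 and C6-C7. As drawn, from left to right, this step is a Diels-Alder reaction.

The diene `CO[C:4]1=[CH:5]C[CH:6]=[CH:8]1` is a methoxycyclopentadiene: a five-membered carbon ring that holds the double bonds C5-C4 and C8-C6, joined through the single bond C4-C8, with an unlabelled methylene group linking C5 and C6. The methoxy group stands on C4, an inner carbon of the diene. C8, the other inner carbon, bears one hydrogen, and so does each end of the diene, C5 and C6. The other molecule, `[CH2:1]=[CH:7]C=O`, is acrolein, with its carbon-carbon double bond between C7 and C1. C1 is a methylene end with two hydrogens, and C7 bears one hydrogen and the formyl group.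

The end C5 of the diene meets the methylene end C1, and the end C6 meets C7, the carbon with the formyl group. C5-C1 forms and C6-C7 forms. In the same step C1-C7 drops to a single bond, C5-C4 and C8-C6 each drop to a single bond, and C4-C8 rises to a double bond. The transition state is exo, with the formyl group s-cis to the reacting double bond C1-C7, and at that saddle point the reacting atoms form a ring of six atoms.

The product `CO[C:4]1=[CH:8][C@@H:6]2C[C@H:5]1[CH2:1][C@H:7]2C=O` is a bicycle with a new six-membered ring made of C5, C4, C8, C6, C7 and C1. C5 and C6 are now bridgeheads, each with one hydrogen, and the unlabelled methylene group is the one-carbon bridge between them. The methoxy group stands on the new double bond at C4, and the formyl group stands on C7, now a saturated ring carbon. As drawn, the product has defined stereocentres at C5, C6 and C7.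

Barriers from the separated molecules, in electronic energy, in the gas phase, on geometries optimised at B3LYP-D3(BJ)/def2-SVP. This step's barrier is 12.1 kcal/mol at M06-2X/def2-TZVP and 12.6 kcal/mol at ωB97M-V/def2-TZVP: it moves by +0.5 kcal/mol. That move has a median of +0.7 kcal/mol in its class (3,831 steps computed alike) and runs from -0.2 kcal/mol to +1.2 kcal/mol in eight of ten: this step lies inside that span. Add the class's median to a barrier at M06-2X/def2-TZVP: in eight of ten or more of these steps the sum lay within 0.9 kcal/mol of the barrier at ωB97M-V/def2-TZVP; on a next step of the class allow for as much. For this step too the sum came within the allowance: 12.8 kcal/mol, 0.2 kcal/mol from its barrier at ωB97M-V/def2-TZVP.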